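At the reactant end of the path every bond stands as drawn in `[N-:5]=[N+:7]=[N:8][c:4]1cc(Cl)cc[n:1]1`: a six-membered ring with one ring nitrogen, N1, carries a chlorine atom on one carbon and an open chain of three nitrogen atoms on C4, the carbon next to N1. The chain runs from N8, which is bonded to C4, through the central N7 to the terminal N5. As drawn, N7 bears a formal positive charge and N5 a formal negative one, and N1 and N5 are unconnected. The reaction as drawn is `Clc1cc[n:1][c:4]([N:8]=[N+:7]=[N-:5])c1>>Clc1cc[n:1]2[n:5][n:7][n:8][c:4]2c1`. Both sides hold the same atoms, so the step involves one molecule alone. The right-hand side, `Clc1cc[n:1]2[n:5][n:7][n:8][c:4]2c1`, has a new five-membered ring fused to the original six-membered ring. That new ring runs through N1, N5, N7, N8 and C4. N1 and C4 are neighbours in the original ring, so a bond from N1 to the end of the chain closes the new ring. The chlorine-bearing carbon stays outside the bonds that change.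

As drawn, from left to right, this step is an azide-tetrazole ring closure.

One bond forms, N1-N5. By bond order is meant the Wiberg bond order in the IAO basis, by charge the IAO charge. Two further bonds change in the calculation: the order of C4-N8 goes up and that of N7-N5 goes down. The questions now lie along the path. Where in the stretch of bond change does the transition state stand? How high is it? Does the path cross one barrier or several? And where does the new bond reach the middle of its change?

What follows is electronic energy at B3LYP-D3(BJ)/def2-SVP in the gas phase wherever nothing else is named, with each barrier counted from the minimum at the reactant end of the path. The pair to look at on the way up is N1 and N5, the ring nitrogen and the terminal nitrogen of the chain. 49% into the stretch of the path in which the bonds change, the electronic energy at B3LYP-D3(BJ)/def2-SVP in the gas phase stands at 21.0 kcal/mol above the minimum at the reactant end of the path; N1-N5 is 1.97 Å long (bond order 0.46). Where does the transition state lie? The transition state lies at 49% of the stretch of the path in which the bonds change. Judged by how far the bond changes have come, the transition state is early.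

How high is the pass between the two ends? The calculation finds a 21.0 kcal/mol barrier in electronic energy above the minimum at the reactant end of the path at B3LYP-D3(BJ)/def2-SVP in the gas phase. Beside it stands a 20.5 kcal/mol barrier in electronic energy above the minimum at the reactant end of the path at ωB97M-V/def2-TZVP//B3LYP-D3(BJ)/def2-SVP in the gas phase. Does a second barrier wait on the way to the fused rings? The path has a single stage.

Past the transition state, the new bond between the ring nitrogen and the terminal nitrogen remains the thing to follow. Where on the stretch does it stand at the middle of its change? N1-N5 is half changed at 60% of the stretch of the path in which the bonds change. The same pair of atoms is the next thing to look at. 74% into the stretch of the path in which the bonds change, the electronic energy at B3LYP-D3(BJ)/def2-SVP in the gas phase stands at 17.0 kcal/mol above the minimum at the reactant end of the path; N1-N5 is 1.69 Å long (bond order 0.79). The point at 74% of that stretch is not the path's end: its energy stands 14.5 kcal/mol above the minimum at the product end of the path. The step as a whole has a reaction energy in electronic energy between the minima at the two ends of the path at B3LYP-D3(BJ)/def2-SVP in the gas phase that comes to 2.5 kcal/mol. On the same geometries the more reliable ωB97M-V/def2-TZVP gives this step a reaction energy of -3.1 kcal/mol. In electronic energy the step is therefore downhill, not uphill.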